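`CO[CH2:6][CH2:1][O:5][CH:7]=[O:2]>>CO[CH:6]=[CH2:1].[O:5]=[CH:7][OH:2]`

`C[CH2:6][CH2:1][O:5][CH:7]=[O:2]>>C[CH:6]=[CH2:1].[O:5]=[CH:7][OH:2]`

Taken from left to right as drawn, each of the two reactions is an ester pyrolysis (syn elimination of an acid from a carboxylic or carbonic ester).

Both reactions share one reacting core: the left-hand side is a single ester molecule, in which C7 carries O2 by a double bond and O5 by a single bond, O5 is joined to C1, and C1 is joined to C6, which bears H6. The right-hand side of each holds two molecules: formic acid, with the former H6 on O2, and a molecule with a double bond between C6 and C1. The H6-O2 bond is new on the right-hand side; the H6-C6 and C1-O5 bonds are gone. C6-C1 rises to a double bond, O5-C7 rises to a double bond, and C7-O2 drops to a single bond. The group on O5 is what varies, and its change lies on C6: the 2-methoxyethyl member has a methoxy group there, the propyl member a methyl group. This substituent stays on C6 on both sides, directly on an atom whose bonds change: on the left-hand side on the carbon bearing H6, on the right-hand side on a carbon of the new double bond.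

For both members the reaction energy is taken between the separate, relaxed molecules of the two sides, right-hand side less left-hand side; in the solvent model no structure is relaxed again: reactants and products stand as optimised in the gas phase; neither the kind of energy nor the level changes: each number is an electronic reaction energy at B3LYP-D3(BJ)/def2-SVP; lower means further towards the negative; at 1.0 kcal/mol or less apart, two reaction energies are too close to call.

For the reaction energy in the gas phase the calculation returns 14.6 kcal/mol for the 2-methoxyethyl member and 20.2 kcal/mol for the propyl member: the 2-methoxyethyl member is lower in reaction energy by 5.6 kcal/mol.

In a conductor-like polarizable continuum model of acetonitrile the 2-methoxyethyl member shows a reaction energy of 11.9 kcal/mol, the propyl member one of 17.4 kcal/mol; the difference comes to 5.5 kcal/mol, and the lower value belongs to the 2-methoxyethyl member.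

On paper, the propyl member's reaction forwards and the 2-methoxyethyl member's backwards add up to an exchange, whose energy is the propyl member's reaction energy less the 2-methoxyethyl member's.

Between the gas phase and the conductor-like model of acetonitrile the shifts in reaction energy are -2.7 kcal/mol for the 2-methoxyethyl member, -2.8 kcal/mol for the propyl member: the difference goes from +5.6 kcal/mol to +5.5 kcal/mol, a change of 0.1 kcal/mol.

From 220 reactions of this class 204 pairs were formed and counted: the median shift of a reaction energy is 2.9 kcal/mol in size, the median change of a difference 0.4 kcal/mol; eight in ten differences change by 0.7 kcal/mol or less; ranking is possible in the gas phase for 128 pairs: in the conductor-like model of acetonitrile the ranking comes out the same in 115, opposite in none, too close to call in 13; the pairs counted for the class include this pair.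

For one more pair from the class, the difference in the conductor-like model of acetonitrile can be put equal to the one in the gas phase, a rule that is off by 0.7 kcal/mol or less eight times out of ten; of the 128 ranked pairs the ranking survives in 115; single reaction energies are shifted at least twice as much, 2.9 kcal/mol against 0.4 kcal/mol in the median; whether the continuum model is right in itself, these counts do not say.

For this pair the rule is off by 0.1 kcal/mol, a miss within the 0.7 kcal/mol that covers eight pairs in ten; in the gas phase as in the conductor-like model of acetonitrile, the lower reaction energy belongs to the 2-methoxyethyl member.

How often such an estimate holds was counted on some computed cases of the class; for further cases it may hold less often.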